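How does this step run, bond by bond: `C[Se:9]c1cccc(F)c1.C1CC1[C:1](=[O:3])[O:6][OH:5]>>C[Se@:9](c1cccc(F)c1)=[O:5].C1CC1[C:1]([OH:3])=[O:6]`?

Let us begin with the bonds that have to change. Se9-O5 has to form, and so does H5-O3, while O5-H5 and O5-O6 have to break. The step drawn here, read from left to right, is an oxidation of a selenide to the selenoxide by a peracid.

Now read the structures. In the selenide `C[Se:9]c1cccc(F)c1`, Se9 carries a methyl group and a fluorinated phenyl ring. In the peracid `[O:3]=[C:1]([O:6][OH:5])C1CC1`, O5 is joined to H5 and to O6, O6 is joined to C1, and C1 carries O3 as its carbonyl oxygen. On the other side of the arrow, O5 stands on Se9 in the selenoxide `C[Se@@:9](=[O:5])c1cccc(F)c1`, and the former H5 stands on O3 in the acid `[O:6]=[C:1]([OH:3])C1CC1`. So O5 passes over to selenium, and H5 passes from O5 to O3. The drawing changes at C1 as well: O6-C1 rises to a double bond, and C1-O3 drops to a single bond.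

Two conventions for what comes next. Unless something else is named, an energy here is an electronic energy at B3LYP-D3(BJ)/def2-SVP in the gas phase and a barrier is counted from the complex of the two partners. Charges are IAO charges and bond orders are Wiberg bond orders in the IAO basis.

Now watch O5 and the atoms Se9, O6 and H5 on the computed path: once 24% of the stretch of the path in which the bonds change lies behind, the electronic energy at B3LYP-D3(BJ)/def2-SVP in the gas phase has come to 12.5 kcal/mol above the complex of the two partners; Se9-O5 measures 2.43 Å (bond order 0.25), H5-O3 measures 1.74 Å (0.11), O5-H5 measures 1.00 Å (0.75), O5-O6 measures 1.65 Å (0.71).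

Where does the transition state lie? The transition state comes at 37% of the stretch of the path in which the bonds change. How high does the path reach there? The calculation gives a 13.4 kcal/mol barrier at B3LYP-D3(BJ)/def2-SVP in the gas phase, in electronic energy, above the complex of the two partners. Next to it stands a 21.8 kcal/mol barrier at ωB97M-V/def2-TZVP//B3LYP-D3(BJ)/def2-SVP in the gas phase, in electronic energy, above the complex of the two partners.

How far have the bonds come at that point? The four forming and breaking bonds have made 24% of their change in bond order at the transition state, on average: by that measure (under 40% early, over 60% late) it is early; where it lies on the way, in per cent of the stretch, is another measure. And how do Se9-O5 and O5-O6 stand against O5-H5 there? At the transition state, Se9-O5 is further along than O5-H5, and O5-O6 is further along than O5-H5 at the transition state. And what of the two bonds at H5? H5-O3 and O5-H5 are about equally far along at the transition state.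

Do the bonds change together or one after the other? Along the path Se9-O5 changes before O5-H5, and along the path O5-H5 lags behind O5-O6. At H5, along the path H5-O3 and O5-H5 change together. The path runs in one stage.

Where on the stretch does each bond make its change? O5-O6 reaches half of its change at 43% of the stretch of the path in which the bonds change, Se9-O5 reaches half of its change at 52% of that stretch, and O5-H5 reaches half of its change at 91% of that stretch.

Now look at H5, between O5 and O3, and at the atoms Se9 and O6: once 100% of the stretch of the path in which the bonds change lies behind, the electronic energy at B3LYP-D3(BJ)/def2-SVP in the gas phase has come to 9.8 kcal/mol below the complex of the two partners; Se9-O5 measures 1.78 Å (bond order 1.05), H5-O3 measures 1.08 Å (0.62), O5-H5 measures 1.48 Å (0.24), O5-O6 measures 2.34 Å (0.04).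

At 100% of that stretch the path is not yet at its end: the energy there lies 24.1 kcal/mol above the minimum at the product end of the path. In the calculation, the step has a reaction energy of -33.9 kcal/mol at B3LYP-D3(BJ)/def2-SVP in the gas phase, in electronic energy, between the minima at the two ends of the path.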